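The forecaster could see the structures and which bonds change, and I start there with it. It could see no computed number at all, neither a length nor an energy. The step as drawn is `COC(=O)[N:4]=[N+:9]=[N-:3].CCC[C:2]#[C:5]C>>CCC[c:2]1[n:3][n:9][n:4](C(=O)OC)[c:5]1C`. The step drawn here, read from left to right, is a 1,3-dipolar cycloaddition of an azide to an alkyne. Partner A is `COC(=O)[N:4]=[N+:9]=[N-:3]`, which bears N3, N4 and N9, and partner B is `C[C:5]#[C:2]CCC`, which bears C2 and C5.

I read the drawing before anything else. N4 carries the ester group. N9 stands between N4 and N3, and N3 is the free end of the chain. C2 carries the propyl chain, and C5 carries the methyl group. C2 and C5 share the triple bond. N4-C5 forms. N3-C2 forms. A ring of five atoms closes, with the ester group on one nitrogen and an alkyl group on each carbon. That is all a forecast has to work with. Now I follow its reasoning, one guess at a time.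

The forecaster reasoned, mistakenly, that the ester would make N3 the more nucleophilic end of the azide; that end is in fact the substituted nitrogen, N4. From that mistaken premise it reasoned that N4 would be the weaker nucleophile. N3-C2 should therefore be the shorter forming bond at the saddle point, and N4-C5 should be the longer one. The forecaster guessed one length for each. The forecaster reasoned that the ester would bring the barrier down slightly. It expected the alkyl groups and the ester to push the barrier back up a little. The forecaster guessed one figure for the barrier from those two pushes. The forecaster reasoned that closing this ring would be strongly exothermic. It concluded that the transition state would be early.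

That is the forecast. I turn to the calculation and take one question at a time.

The saddle point comes first. The optimised structure has a single imaginary frequency of 319i cm-1. The path has a single stage. I go to the distances now. The calculation finds an N3-C2 distance of 2.13 Å at the transition state. The forecast of 2.15 Å for N3-C2 turned out 0.02 Å too long, which counts as a hit. The other forming bond comes out with an N4-C5 distance of 2.29 Å. The forecast of 2.30 Å for N4-C5 turned out 0.01 Å too long, which counts as a hit. For scale I look at the closed ring, which has an N4-C5 distance of 1.38 Å at the product end of the path and an N3-C2 distance of 1.38 Å. The imaginary mode spreads its stretching over both forming bonds. N3-C2 makes up 74% of the stretching of the two forming bonds in the imaginary mode, and N4-C5 makes up 26% of the stretching of the two forming bonds in the imaginary mode.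

Distances alone will not do. Next I need a measure of bonding. The charges are IAO charges and the bond orders are of Wiberg's kind, in the IAO basis, at B3LYP-D3(BJ)/def2-SVP. At the transition state I find N3-C2 with a bond order of 0.31 at the transition state and N4-C5 with a bond order of 0.22. Beside them stand N4-N9 with a bond order of 1.37, N9-N3 with a bond order of 2.15 and C5-C2 with a bond order of 2.45. How far have the forming bonds come? N3-C2 has made 25% of its change in bond order, and N4-C5 has made 19% of its change in bond order. On average the two forming bonds stand at 22% of their change in bond order. The pair has a synchronicity of 0.86 at the transition state. The blind forecast that the transition state would be early holds: the saddle point is early.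

Which partner gives charge? Partner B has given up 0.13 e of charge at the transition state, and partner A has taken up 0.13 e of charge at the transition state. The frontier orbitals come next. I write down the HOMO of partner B at -6.7 eV at B3LYP-D3(BJ)/def2-SVP and the LUMO of partner A at -1.5 eV at B3LYP-D3(BJ)/def2-SVP. The gap from the HOMO of partner A to the LUMO of partner B at B3LYP-D3(BJ)/def2-SVP, 9.3 eV, is larger than the gap from the HOMO of partner B to the LUMO of partner A at B3LYP-D3(BJ)/def2-SVP, 5.2 eV.

Energy comes last. Here the level is ωB97M-V/def2-TZVP//B3LYP-D3(BJ)/def2-SVP in the gas phase, energies are told in electronic energy and a barrier is measured from the separated molecules, save where something else is named. I start with the two ends of the step, which have a -66.7 kcal/mol reaction energy at ωB97M-V/def2-TZVP//B3LYP-D3(BJ)/def2-SVP in the gas phase, in electronic energy, between the separate, relaxed molecules of the two sides. Then I price the saddle point, one partner at a time. Partner A needs 22.3 kcal/mol of electronic energy to distort partner A into its transition-state shape at B3LYP-D3(BJ)/def2-SVP in the gas phase. Partner B needs 8.6 kcal/mol of electronic energy to distort partner B into its transition-state shape at B3LYP-D3(BJ)/def2-SVP in the gas phase. The distorted pair then has an electronic interaction energy of -16.7 kcal/mol between the two distorted partners at the transition state at B3LYP-D3(BJ)/def2-SVP in the gas phase. The 22.3 kcal/mol of electronic energy to distort partner A, the 8.6 kcal/mol of electronic energy to distort partner B and the electronic interaction energy of -16.7 kcal/mol between them add up to the barrier of 14.2 kcal/mol in electronic energy above the separated molecules at B3LYP-D3(BJ)/def2-SVP in the gas phase. One number remains, and I commit to it. The calculation arrives at a barrier of 20.9 kcal/mol at ωB97M-V/def2-TZVP//B3LYP-D3(BJ)/def2-SVP in the gas phase, in electronic energy, above the separated molecules. The blind forecast of 23.0 kcal/mol for the barrier in electronic energy above the separated molecules at ωB97M-V/def2-TZVP//B3LYP-D3(BJ)/def2-SVP in the gas phase turned out 2.1 kcal/mol too high.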